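`C[C@@:9]1(Br)[CH:5]=[CH:2][S:8]1`

A methyl group and a bromine atom both sit on C9, the ring carbon bonded to the sulfur atom S8, in the reaction `C[C@@:9]1(Br)[CH:5]=[CH:2][S:8]1>>C/[C:9](Br)=[CH:5]\[CH:2]=[S:8]`. As drawn, from left to right, this step is a four-electron ring opening of a 2H-thiete. The reactant is a four-membered ring of S8, C2, C5 and C9, with one carbon-carbon double bond, C2-C5, and one hydrogen atom on each of C2 and C5. C9 bears four different substituents, S8, C5, the methyl group and the bromine atom, and the drawing fixes its configuration. S8 carries no substituent. The one bond that breaks is S8-C9, and the ring opens there. S8-C2 rises to a double bond, C5-C9 rises to a double bond, and C2-C5 drops to a single bond. In the open-chain product S8 is terminal and bonded to C2 alone, while C9 is an alkene carbon, no longer a stereocentre, with its methyl group drawn on the same side of the new double bond as C2. Both barriers count from the reactant at its lowest located minimum, at B3LYP-D3(BJ)/def2-SVP, with geometries and harmonic frequencies of that level, as an ideal gas at 298.15 K and 1 atm; in this class one molecule passes through the saddle point. From electronic to Gibbs free energy a barrier adds three changes: zero-point energy, thermal enthalpy, and entropy times minus the temperature. A barrier of 19.3 kcal/mol in free energy stands beside this step's electronic barrier of 20.2 kcal/mol: the correction is -0.9 kcal/mol. A median correction of -1.2 kcal/mol comes from 106 counted steps of the class; the range -1.9 kcal/mol to -0.5 kcal/mol covers four of five; the step told here lies inside that range. The electronic barrier of a further step, lowered by 1.2 kcal/mol, estimates the barrier in free energy; the margin, 0.7 kcal/mol, was enough for at least four in five counted steps. Here: 20.2 kcal/mol less 1.2 kcal/mol leaves 19.0 kcal/mol, against 19.3 kcal/mol computed: 0.3 kcal/mol apart, inside the margin. On the same geometries the more reliable ωB97M-V/def2-TZVP gives this step an electronic barrier of 27.9 kcal/mol.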